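Read from the drawing, the step `C[C:2](=[CH2:7])[CH-:6][N+:3]#[C:5]c1ccccc1Cl>>C[C:2]1=[CH:6][N:3]=[C:5](c2ccccc2Cl)[CH2:7]1` has a chlorophenyl group on C5, with its chlorine ortho to the point of attachment, and a methyl group on C2, which is joined by a double bond to the terminal methylene carbon C7. Between these two ends stand C6, a carbon with one hydrogen and a formal negative charge, and N3, which bears a formal positive charge and is triple-bonded to C5. As drawn, from left to right, this step is a 1,5-electrocyclisation of a C-vinyl nitrile ylide.

The new bond is C5-C7, and it joins the two ends of this chain. In the same step C2-C7 drops to a single bond, C6-C2 rises to a double bond, and the triple bond C5-N3 becomes a double bond. The product carries no formal charges. It holds a five-membered ring with one nitrogen atom.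

Several questions open from here. How high is the barrier on the way to C5-C7? From which point on the path is that barrier counted, and what number does a second starting point give? What do other levels of theory give on the same structures? And where does the step end in energy?

Each of those numbers needs its terms stated. Unless something else is named, an energy here is an electronic energy at ωB97M-V/def2-TZVP on geometries from B3LYP-D3(BJ)/def2-SVP in the gas phase, and a barrier is counted from the reactant at its lowest located minimum. On that footing, the step has a barrier in electronic energy above the reactant at its lowest located minimum at ωB97M-V/def2-TZVP//B3LYP-D3(BJ)/def2-SVP in the gas phase that comes to 10.2 kcal/mol.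

The path from the saddle point runs down to a minimum of its own at the reactant end, and that minimum offers a second starting point. The same saddle point also has a barrier in electronic energy above the minimum at the reactant end of the path at ωB97M-V/def2-TZVP//B3LYP-D3(BJ)/def2-SVP in the gas phase that comes to 9.1 kcal/mol.

Next comes the level of theory. Keeping the structures of the saddle point and of the minima on both sides as B3LYP-D3(BJ)/def2-SVP gave them, the barrier in electronic energy above the reactant at its lowest located minimum in the gas phase is 13.2 kcal/mol at B3LYP-D3(BJ)/def2-SVP, 11.4 kcal/mol at B3LYP-D3(BJ)/6-31G(d), 12.6 kcal/mol at PBE0-D3(BJ)/def2-SVP, 12.5 kcal/mol at ωB97X-D/def2-SVP and 10.2 kcal/mol at ωB97M-V/def2-TZVP. With the functional kept and the basis set changed, set against B3LYP-D3(BJ)/def2-SVP, B3LYP-D3(BJ)/6-31G(d)//B3LYP-D3(BJ)/def2-SVP lowers the barrier, counted from the reactant at its lowest located minimum, by 1.8 kcal/mol, both in electronic energy in the gas phase. Two other levels change the functional on the same basis set. For the first of them, set against B3LYP-D3(BJ)/def2-SVP, PBE0-D3(BJ)/def2-SVP//B3LYP-D3(BJ)/def2-SVP moves the barrier, counted from the reactant at its lowest located minimum, by 0.6 kcal/mol, which counts as about the same, both in electronic energy in the gas phase. For the second, set against B3LYP-D3(BJ)/def2-SVP, ωB97X-D/def2-SVP//B3LYP-D3(BJ)/def2-SVP moves the barrier, counted from the reactant at its lowest located minimum, by 0.7 kcal/mol, which counts as about the same, both in electronic energy in the gas phase.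

What remains is where the step leads. The step has a reaction energy in electronic energy between the minima at the two ends of the path at ωB97M-V/def2-TZVP//B3LYP-D3(BJ)/def2-SVP in the gas phase that comes to -51.2 kcal/mol. It also has a reaction energy in electronic energy between the minima at the two ends of the path at B3LYP-D3(BJ)/def2-SVP in the gas phase that comes to -43.5 kcal/mol.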